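Trust nothing that cannot be read off the drawing. Begin at the reactant end of the path, where every bond still stands as drawn: `C=C/[CH:5]=[N+:3](/C)[CH2-:7].COC[N:8]=[CH2:1]>>C=C[C@H:5]1[N:3](C)[CH2:7][N:8](COC)[CH2:1]1`.

As drawn, from left to right, this step is a 1,3-dipolar cycloaddition of an azomethine ylide to an imine.

Check the left side atom by atom. In `C=C/[CH:5]=[N+:3](/C)[CH2-:7]` the nitrogen N3 bears the formal positive charge and a methyl group; it is double-bonded to C5, which carries the vinyl group, and single-bonded to C7, a methylene end with the formal negative charge. In `COC[N:8]=[CH2:1]` N8 is double-bonded to C1, another methylene end, and N8 carries the methoxymethyl group. The right side is `C=C[C@@H]1CN(COC)CN1C`, a five-membered ring with no formal charge on any atom.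

Read the labels around that ring and two new bonds appear: C5-C1 forms and C7-N8 forms. C1-N8 and N3-C5 each drop to a single bond, and the vinyl group keeps its double bond, drawn alike on both sides. The transition state in question is endo: the methoxymethyl group on N8 points to the side of N3, the middle atom of the dipole.

Numbers need their terms stated. Here the level is B3LYP-D3(BJ)/def2-SVP in the gas phase, energies are told in electronic energy and a barrier is measured from the complex of the two partners, save where something else is named. Bond orders are Wiberg bond orders in the IAO basis and charges are IAO charges.

Where, then, does the transition state lie? The transition state is reached at 40% of the stretch of the path in which the bonds change. What do C5-C1 and C7-N8 measure at that spot, and what does the energy stand at? 40% of the way along the stretch of the path in which the bonds change, the electronic energy at B3LYP-D3(BJ)/def2-SVP in the gas phase lies 5.1 kcal/mol above the complex of the two partners; C5-C1 measures 2.30 Å (bond order 0.34), C7-N8 measures 2.22 Å (0.30).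

Is that figure the whole barrier, and what does a second level make of it? The calculation gives a 5.1 kcal/mol barrier at B3LYP-D3(BJ)/def2-SVP in the gas phase, in electronic energy, above the complex of the two partners. Beside it stands a 4.8 kcal/mol barrier at ωB97M-V/def2-TZVP//B3LYP-D3(BJ)/def2-SVP in the gas phase, in electronic energy, above the complex of the two partners.

Has C5-C1 got ahead of C7-N8, or the reverse? At the transition state, C5-C1 and C7-N8 are about equally far along. Is that a passing coincidence, or do the two bonds keep pace along the whole path? Along the path C5-C1 and C7-N8 change together. The path runs in one stage.

Where exactly does each bond reach its midpoint? C5-C1 is half changed at 53% of the stretch of the path in which the bonds change, and C7-N8 is half changed at 56% of that stretch. And is this transition state early or late? Early or late is judged here by the bond orders: on average the two forming bonds have come 30% of their way at the transition state (early under 40%, late over 60%), which makes it early; the place on the way, in per cent of the stretch, is a second measure.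

Now press on to C5-C1 and C7-N8 once the stretch of changing bonds is almost spent: what do they measure, and where does the energy stand? 97% of the way along the stretch of the path in which the bonds change, the electronic energy at B3LYP-D3(BJ)/def2-SVP in the gas phase lies 32.4 kcal/mol below the complex of the two partners; C5-C1 measures 1.66 Å (bond order 0.91), C7-N8 measures 1.51 Å (0.95).

Still, at 97% of that stretch the path is not yet at its end: the energy there lies 11.7 kcal/mol above the minimum at the product end of the path. The calculation finds a reaction energy of -44.1 kcal/mol at B3LYP-D3(BJ)/def2-SVP in the gas phase, in electronic energy, between the minima at the two ends of the path. On the same geometries the more reliable ωB97M-V/def2-TZVP gives this step a reaction energy of -53.6 kcal/mol.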